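`CC(C)(c1ccc(Cl)cc1)[C:3]#[CH:8].C[B:5](Cl)[Cl:4]`

C8-B5 and C3-Cl4 have to form and B5-Cl4 has to break in `CC(C)(c1ccc(Cl)cc1)[C:3]#[CH:8].C[B:5](Cl)[Cl:4]>>CC(C)(c1ccc(Cl)cc1)/[C:3](=[CH:8]/[B:5](C)Cl)[Cl:4]`. I read the two ends of the drawing. C8 is the terminal alkyne carbon and carries one hydrogen. C3 is the inner alkyne carbon, joined to a quaternary carbon with two methyl groups and a para-chlorophenyl ring. B5 carries a methyl group and two chlorines, and Cl4 is one of those two. In the product, B5 is bonded to C8 and Cl4 is bonded to C3. C8-C3 is drawn triple on the left and double on the right. As drawn, from left to right, this step is a haloboration of an alkyne, boron and the halogen adding to one side over four centres.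

I want the height of the saddle point between these ends. Height above what? In which kind of energy? How far does the number move when I change either choice?

I fix the convention now. The level is ωB97M-V/def2-TZVP//B3LYP-D3(BJ)/def2-SVP in the gas phase, the energies are given in electronic energy and a barrier is counted from the separated molecules, unless something else is named. On that footing the calculation places the saddle point at an 11.6 kcal/mol barrier in electronic energy above the separated molecules at ωB97M-V/def2-TZVP//B3LYP-D3(BJ)/def2-SVP in the gas phase.

Now I go through the kinds of energy, one at a time. Zero-point energy is the vibrational energy that a molecule keeps even in its lowest vibrational state. With that term included, I have a 12.4 kcal/mol barrier in electronic energy with zero-point energy above the separated molecules at ωB97M-V/def2-TZVP//B3LYP-D3(BJ)/def2-SVP in the gas phase. The climb comes out as an 11.8 kcal/mol barrier in enthalpy above the separated molecules at ωB97M-V/def2-TZVP//B3LYP-D3(BJ)/def2-SVP in the gas phase. Then I write down a 26.9 kcal/mol barrier in free energy (harmonic, 1 atm) above the separated molecules at ωB97M-V/def2-TZVP//B3LYP-D3(BJ)/def2-SVP in the gas phase. I check the same change at the geometry level. At B3LYP-D3(BJ)/def2-SVP in the gas phase, free energy (harmonic, 1 atm) in place of electronic energy raises the barrier, counted from the separated molecules, by 15.3 kcal/mol. Now the treatment of low modes. That version gives a 27.1 kcal/mol barrier in free energy (low modes after Grimme, 1 atm) above the separated molecules at ωB97M-V/def2-TZVP//B3LYP-D3(BJ)/def2-SVP in the gas phase. The standard state is the last choice. I take a 25.0 kcal/mol barrier in free energy (harmonic, 1 M) above the separated molecules at ωB97M-V/def2-TZVP//B3LYP-D3(BJ)/def2-SVP in the gas phase. With the low modes after Grimme, I take a 25.2 kcal/mol barrier in free energy (low modes after Grimme, 1 M) above the separated molecules at ωB97M-V/def2-TZVP//B3LYP-D3(BJ)/def2-SVP in the gas phase.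

Next, the zero. So far I have counted from the separated molecules. The two partners also form a complex, and that minimum is a starting point of its own. From there I get a 17.2 kcal/mol barrier in electronic energy above the complex of the two partners at ωB97M-V/def2-TZVP//B3LYP-D3(BJ)/def2-SVP in the gas phase. The same complex in free energy gives a 21.1 kcal/mol barrier in free energy (harmonic, 1 atm) above the complex of the two partners at ωB97M-V/def2-TZVP//B3LYP-D3(BJ)/def2-SVP in the gas phase. How far apart do the two zeros lie at the geometry level? Counted from the complex of the two partners the barrier in electronic energy at B3LYP-D3(BJ)/def2-SVP in the gas phase is 8.1 kcal/mol higher than counted from the separated molecules. One caution: in a basis of this size each partner borrows the other's basis functions once the two are close, which lowers the complex and the transition state by a few kcal/mol against the separated molecules (basis-set superposition).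

Where does the step lead? The path ends with a reaction energy of -12.0 kcal/mol in electronic energy between the minima at the two ends of the path at ωB97M-V/def2-TZVP//B3LYP-D3(BJ)/def2-SVP in the gas phase. The geometry level shows a reaction energy of -13.9 kcal/mol in electronic energy between the minima at the two ends of the path at B3LYP-D3(BJ)/def2-SVP in the gas phase.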